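The bonds to be made and broken are named from the atom labels of the reaction as drawn: `C[C:2](=[CH2:6])[CH-:8][N+:5]#[C:9]c1cccnc1>>C[C:2]1=[CH:8][N:5]=[C:9](c2cccnc2)[CH2:6]1`. The step drawn here, read from left to right, is a 1,5-electrocyclisation of a C-vinyl nitrile ylide. The reactant is an open chain with a formal positive charge on N5 and a formal negative charge on C8, which carries one hydrogen and links N5 to C2. C2 bears a methyl group and is double-bonded to C6, a methylene end with two hydrogens. A triple bond joins N5 to C9, and C9 carries a pyridine ring, attached through the ring carbon meta to the ring nitrogen. The chain of reacting atoms runs C6, C2, C8, N5, C9, and its two ends are the atoms that bond. The product is neutral, with no formal charges, and is built on a five-membered ring that holds one nitrogen. The new bond is C9-C6, a single bond that closes this ring. No bond breaks outright as drawn. C2-C6 drops to a single bond, and C8-C2 rises to a double bond. The triple bond C9-N5 of the reactant is a double bond in the product. The geometries come from B3LYP-D3(BJ)/def2-SVP and stay the same at both levels; the comparison is of electronic energies in the gas phase; each reaction energy is taken between the reactant and the product, each at its lowest located minimum. The reaction energy of this step is -47.2 kcal/mol at M06-2X/def2-TZVP, -50.6 kcal/mol at ωB97M-V/def2-TZVP: the reaction energy shifts by -3.4 kcal/mol. Within the class, over 99 counted steps, the median shift is -3.9 kcal/mol and eight of ten fall between -4.2 kcal/mol and -3.2 kcal/mol; this step is among those counted and lies inside that span. With a further step of this class in hand, take 3.9 kcal/mol off its reaction energy at M06-2X/def2-TZVP to estimate the one at ωB97M-V/def2-TZVP, allowing 0.7 kcal/mol, as far as that span reaches from the median; such a margin covers the move from one level to the other and says nothing of the error left at the second. This step by the rule: -47.2 kcal/mol less 3.9 kcal/mol comes to -51.1 kcal/mol; the value computed at ωB97M-V/def2-TZVP is -50.6 kcal/mol; the two values lie 0.5 kcal/mol apart, inside the margin.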